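The bonds at stake in `O=[C:9](CO)[C:5]#[N:6]>>O=[C:9](CO)[N+:6]#[C-:5]` are C9-N6, which has to be made, and C9-C5, which has to be broken. A carbon-nitrogen bond forms and a carbon-carbon bond breaks: this pattern the step shares with the other members of its class, steps that start from one molecule, all from two public data sets, all recomputed alike. The class takes in which changing bonds share an atom and leaves out all else in a structure; in size the members go up to 10 non-hydrogen atoms. The reactant is hydroxyacetyl cyanide, an open-chain molecule of six non-hydrogen atoms. Its carbonyl carbon C9 has three partners: the carbonyl oxygen by a double bond, a methylene carbon that bears a hydroxyl group, and the cyano carbon C5 by a single bond. C5 is joined to N6 by a triple bond, and N6 is the terminal atom of the chain, bound to nothing else. The cyano group has its one point of attachment at C5, and its other end, N6, stands two bonds away from C9. The step is a shift of that group within the molecule, from attachment through its carbon end to attachment through its nitrogen end. At the saddle point the reacting atoms C9, C5 and N6 form a ring of three atoms. The product is the isocyanide: N6 now bears C9 and a formal positive charge, and C5, now terminal, bears a formal negative charge. The molecule is neutral on both sides of the arrow, and the two formal charges of the product stand on adjacent atoms. Geometries from B3LYP-D3(BJ)/def2-SVP; on them electronic energies in the gas phase, barriers from the minimum at the reactant end of the path. At B3LYP/def2-SVP this step's barrier is 46.3 kcal/mol, at B3LYP-D3(BJ)/def2-SVP 46.1 kcal/mol: a move by -0.2 kcal/mol. The class's own record, 297 steps computed alike: a median move of -0.3 kcal/mol, eight of ten from -1.0 kcal/mol to +0.4 kcal/mol: this step lies inside that span. In the median the class hardly moves, by -0.3 kcal/mol: what matters is the allowance; the barrier at B3LYP-D3(BJ)/def2-SVP of a next step computed alike is estimated by its barrier at B3LYP/def2-SVP with the class's median added, give or take 0.7 kcal/mol: eight of ten or more of the counted steps lay inside. This step's own barriers, 46.3 kcal/mol at B3LYP/def2-SVP and 46.1 kcal/mol at B3LYP-D3(BJ)/def2-SVP, differ by 0.2 kcal/mol; adding the median gives 46.0 kcal/mol and leaves 0.1 kcal/mol: within the allowance. This step is itself among the 297 steps counted.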